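`C[C:6](c1ncnc2c1ncn2Cc1ccccc1)=[O:4].[FeH2:1]<-1<-2(<-[NH:3](CC[P:8]2(C(C)C)C(C)C)CC[P:7]1(C(C)C)C(C)C)<-[C-]#[O+]`

The organic partner is a benzyl-substituted acetylpurine, in which the carbonyl carbon C6 is bonded to a methyl group and to a carbon of the purine ring, and it stands beside an iron dihydride pincer complex: `C[C:6](c1ncnc2c1ncn2Cc1ccccc1)=[O:4].[FeH2:1]<-1<-2(<-[NH:3](CC[P:8]2(C(C)C)C(C)C)CC[P:7]1(C(C)C)C(C)C)<-[C-]#[O+]>>C[C@H:6](c1ncnc2c1ncn2Cc1ccccc1)[O-:4].[FeH+:1]<-1<-2(<-[NH:3](CC[P:8]2(C(C)C)C(C)C)CC[P:7]1(C(C)C)C(C)C)<-[C-]#[O+]`. The step is the shift of a hydride from a pincer complex of iron to a carbonyl group, as far as the ion pair. The ligands of Fe1 at the start include carbon monoxide and an amine pincer with two diisopropylphosphino arms, and the hydrogens H1a and H1b complete the set around the metal. The pincer ties N3, P7 and P8 to Fe1, with ethylene chains linking N3 to each phosphorus, and N3 carries H3. The source of the energies and coordinates is OrbMol v2, a neural network potential. As drawn, C6-H1a forms, and Fe1-H1a breaks. The drawn end has an alkoxide oxygen O4 and a cationic iron centre, while H1b stays on Fe1 and H3 stays on N3. C6 becomes a stereocentre carrying methyl, purine, the former H1a and O4.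

The drawing leaves several matters open. Do the partners sit apart at the start, or together? Which spin state do the three points carry? How far does H1a lie from C6 and from Fe1 in the transition structure? Does O4 already touch H3, and do the ligand contacts to Fe1 stay in place? Does H1a lose all contact with Fe1 at the end? What does the step cost, and where does it finish?

The two molecules make up a single complex at the start, and all three points were computed with paired spins, as a singlet. No bond lengths are given for the start and the end, as too few were checked. At the transition state C6-H1a reads 1.58 Å, and Fe1-H1a is 1.66 Å in the transition state. O4···H3 is 1.93 Å at the saddle point, and N3-H3 measures 1.03 Å in the transition state. O4-C6 is 1.25 Å at the transition state. At the transition state Fe1-H1b reads 1.55 Å, and at the saddle point Fe1-N3 stands at 2.08 Å. Fe1-P7 is 2.19 Å at the transition state, and at the transition state Fe1-P8 measures 2.22 Å. The step ends at an ion pair, in which O4 is held by H3 on N3. At the end H1a still bridges to Fe1, although the drawing gives no bond.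

OrbMol v2 approximates ωB97M-V/def2-TZVPD, and a small network trained at that level on like steps corrected its electronic energies. Zero-point energy is missing from the electronic energies, and a hydrogen moves in this step. Gas-phase electronic energy is meant, measured from the starting minimum. The step has a 5.3 kcal/mol barrier. The barrier starts from a single conformer and arrangement of the partners, and a lower one is not ruled out. The step ends 2.0 kcal/mol above its start. The profile carries an activation barrier of 3.3 kcal/mol for the way back. The earlier and later steps of the cycle were left out.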